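What stands at the reacting atoms of `CCO[C:1](=[O:9])[CH2:8][OH:7]>>CCO[C@@H:1]([OH:9])[CH:8]=[O:7]`? An ester group and, next to it, a carbon bearing a hydroxyl group. What changes in this step is this: a carbon-hydrogen bond forms, a hydrogen-oxygen bond forms, a carbon-hydrogen bond breaks, a hydrogen-oxygen bond breaks, a carbon-oxygen single bond becomes a double bond and a carbon-oxygen double bond becomes a single bond; the class of this step holds steps that start from one molecule, taken from two public data sets and computed anew, that share one pattern of such changes with it. Membership goes by the changing bonds and by which of them share an atom, not by what else the molecule bears; the largest member has 10 non-hydrogen atoms.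

What is the reactant? It is ethyl hydroxyacetate, `CCO[C:1](=[O:9])[CH2:8][OH:7]`. C1 is the ester carbon: it bears the ethoxy oxygen, the doubly bonded O9 and C8. C8 is a methylene carbon: it bears H8, a second hydrogen and the hydroxyl oxygen O7, and O7 carries H7.

Where does each hydrogen end up? H8 passes from C8 to C1: C8-H8 breaks and C1-H8 forms. H7 passes from O7 to O9: O7-H7 breaks and O9-H7 forms.

What becomes of the two carbon-oxygen bonds? C8-O7 rises to a double bond, and C1-O9 drops to a single bond.

Which atoms make up the saddle point's ring? H8, C1, O9, H7, O7 and C8, the reacting atoms, form a ring of six atoms there.

What is new in the product, `CCO[C@@H:1]([OH:9])[CH:8]=[O:7]`? C1 is now a stereocentre, carrying the former H8 and a hydroxyl group built from O9 and the former H7, and C8 is now an aldehyde carbon with O7 as its carbonyl oxygen.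

Measured from the minimum at the reactant end of the path, the two barriers share one level, B3LYP-D3(BJ)/def2-SVP in the gas phase, which also gave geometries and harmonic frequencies; in this class one molecule passes through the saddle point. No vibration is ever at rest; what all of them keep at absolute zero is the zero-point energy, and its change enters the barrier. This step's barrier goes from 56.8 kcal/mol in electronic energy to 53.2 kcal/mol with zero-point energy: by -3.6 kcal/mol. 76 steps of the class are counted: their median correction is -4.2 kcal/mol, and four of five run from -5.1 kcal/mol to -3.3 kcal/mol; this step's correction lies inside that range. The rule to carry over: electronic barrier less 4.2 kcal/mol gives the barrier with zero-point energy, within 0.9 kcal/mol for at least four in five counted steps. 56.8 kcal/mol less 4.2 kcal/mol leaves 52.6 kcal/mol; computed: 53.2 kcal/mol; the gap, 0.6 kcal/mol, lies inside the margin.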